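What the forecaster had before it were the structures, the bonds that change, the level, the medium and the question asked; it had no number of the calculation. The reaction as drawn is `n1c(C(NCc2ccccc2)=O)cnc[c:9]1[Cl:3].c1c[c:8]([O-:2])ccc1F>>Fc1cc[c:8](cc1)[O:2][c:9]1nc(cnc1)C(NCc1ccccc1)=O.[Cl-:3]`. The drawing shows an attack of an anion on a halogen-bearing aromatic carbon. The substrate has a six-membered ring with two nitrogen atoms, and a carboxamide group on one ring carbon, whose nitrogen carries a benzyl group. C9 bears Cl3, and one ring nitrogen lies between C9 and the carbon with the carboxamide group. In the 4-fluorophenoxide, C8 bears O2, which carries the negative charge. In the product, O2 links C8 to C9, and Cl3 stands apart as chloride. Two bonds change as drawn: C9-O2 forms and C9-Cl3 breaks.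

The forecaster reasoned that the two ring nitrogens and the carboxamide group would activate C9. It reasoned that the 4-fluorophenoxide would bind strongly at the amide hydrogen. The forecaster argued that this contact would have to weaken to bring O2 to C9, and that this cost would raise the barrier. It judged that charge spreading into the ring and the amide would offset part of that cost, but it was mistaken about the amide, which is meta to C9 and cannot take up that charge by conjugation. At the transition state, C9-O2 should be well developed but clearly longer than a normal aryl ether bond. The forecaster reasoned that C9-Cl3 would stretch only moderately, since the ring would absorb the charge before chloride left.

Both energies and geometries were computed with OrbMol v2 (a neural network potential). Energies are gas-phase free energy (Grimme's treatment of low modes, 298 K, 1 atm), measured from the complex of both partners, except where stated. For the climb to the saddle point, the calculation finds a 9.0 kcal/mol barrier. The blind forecast of 17.0 kcal/mol for the barrier lies 8.0 kcal/mol over the calculated value. For the whole step there is a reaction energy that comes to -30.5 kcal/mol between the minima at either end, where the products remain together as one complex. The barrier belongs to a single initial conformer.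

The two changing bonds come next. GFN2-xTB gave both the charges and the Wiberg bond orders. For the breaking bond, the optimised structures have C9-Cl3 of length 1.74 Å at the path's start and C9-Cl3 at 1.79 Å in the transition state. The forecast of 2.05 Å for C9-Cl3 is 0.26 Å longer than the calculated value. The saddle point carries a bond order of 0.88 for C9-Cl3, with a bond order of 0.44 for C9-O2 and a bond order of 1.21 for C8-O2. The forming bond appears as C9-O2 at 1.82 Å in the transition structure, against C9-O2 at 1.35 Å at the end of the path. The blind forecast of 1.90 Å for C9-O2 at the saddle is 0.08 Å longer than the calculated value. The potential was built to copy ωB97M-V with def2-TZVPD. The energy of the saddle point was lowered by three tenths of a kcal/mol, a correction fitted to DFT on similar steps.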